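Exam question: trace the reaction `COC(=O)[N:6]=[N+:3]=[N-:2].FC(F)[C:9]#[CH:4]>>COC(=O)[n:6]1[n:3][n:2][cH:4][c:9]1C(F)F` along its path, from the structures through the transition state to the reaction energy.

At the reactant end of the path the two partners are the azide `COC(=O)[N:6]=[N+:3]=[N-:2]` and the alkyne `[CH:4]#[C:9]C(F)F`. The azide holds a chain of three nitrogen atoms. N6 carries the methoxycarbonyl group and is double-bonded to N3, N3 bears a formal positive charge and is double-bonded to N2, and N2 bears a formal negative charge. The alkyne has a triple bond between C9 and C4. C9 carries the difluoromethyl group, and C4 carries a hydrogen atom. Both partners have two different ends, and the drawing fixes which end meets which: N6 is joined to C9, and N2 is joined to C4. Two bonds form in this step, N6-C9 and N2-C4. The product holds a five-membered ring. Its ring runs from N6 to N3, N2, C4 and C9 and back to N6. The methoxycarbonyl group stays on N6, the difluoromethyl group stays on C9, and C4 keeps its hydrogen atom.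

The step drawn here, read from left to right, is a 1,3-dipolar cycloaddition of an azide to an alkyne.

The path now needs numbers. What follows is electronic energy at B3LYP-D3(BJ)/def2-SVP in the gas phase wherever nothing else is named, with each barrier counted from the complex of the two partners. By bond order is meant the Wiberg bond order in the IAO basis. Along the path the bonds change in one stage.

The atoms to look at are N6 and C9 on one side and N2 and C4 on the other. In the calculation, at 1% of the stretch of the path in which the bonds change the electronic energy at B3LYP-D3(BJ)/def2-SVP in the gas phase is 12.4 kcal/mol above the complex of the two partners, with N6-C9 at 2.44 Å (bond order 0.07), N2-C4 at 2.56 Å (0.07).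

Where does the transition state lie? The transition state lies at 33% of the stretch of the path in which the bonds change. How high does it stand? The climb comes out as an 18.9 kcal/mol barrier in electronic energy above the complex of the two partners at B3LYP-D3(BJ)/def2-SVP in the gas phase. Beside it stands a 22.9 kcal/mol barrier in electronic energy above the complex of the two partners at ωB97M-V/def2-TZVP//B3LYP-D3(BJ)/def2-SVP in the gas phase. By bond order, how far have the two forming bonds come there? The two forming bonds have made 23% of their change in bond order at the transition state, on average: by that measure (under 40% early, over 60% late) it is early; where it lies on the way, in per cent of the stretch, is another measure.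

The same two bonds, N6-C9 and N2-C4, are the ones to read again. At 96% of the stretch of the path in which the bonds change the electronic energy at B3LYP-D3(BJ)/def2-SVP in the gas phase is 41.9 kcal/mol below the complex of the two partners, with N6-C9 at 1.54 Å (bond order 1.07), N2-C4 at 1.41 Å (1.24). At 96% of that stretch the path is not yet at its end: the energy there lies 21.7 kcal/mol above the minimum at the product end of the path. The step comes to a -63.6 kcal/mol reaction energy in electronic energy between the minima at the two ends of the path at B3LYP-D3(BJ)/def2-SVP in the gas phase.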